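How high a barrier stands between this aryl radical and its ring-closed product?

The step as drawn is `N(C[CH:5]=[CH2:2])(c1[c:1]c(-c2ccc(F)c(N3C(c4ccc(N(C)C)cc4CC3)=O)c2CO)cn(C)c1=O)C(=O)NC>>c1n(c(c2N(C(NC)=O)C[CH:5][CH2:2][c:1]2c1-c1c(c(c(cc1)F)N1C(c2c(cc(N(C)C)cc2)CC1)=O)CO)=O)C`

In kind, the step is a closure of a six-membered ring by an aryl radical on an allyl group.

Which bonds have to change? In the reactant, C1 is the ring carbon that carries the unpaired electron, and C2 is the terminal carbon of the allyl double bond. The one new bond is C2-C1. C2-C5 drops to a single bond, and in the product the unpaired electron sits on C5.

What surrounds the reacting atoms? C1 belongs to a ring that also holds a carbonyl group and a methylated nitrogen. One neighbour of C1 bears the large aryl group with its fluorine and hydroxymethyl substituents. The other neighbour bears the urea nitrogen, and a methylene group joins this nitrogen to C5. The allyl group is therefore tied to the ring next to C1.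

How close do C1 and C2 come at the transition state, and what has happened to the double bond there? The transition state has C2-C1 at 2.34 Å at the transition state and a C2-C5 distance of 1.34 Å at the saddle. For comparison, the allyl double bond shows a C2-C5 length of 1.32 Å at the path's reactant end.

What does it cost to reach that structure? For the energies, counting starts at the path's first minimum, with gas-phase electronic energy. Structures and energies were obtained with OrbMol v2, a neural network potential. The closure meets a barrier that comes to 3.4 kcal/mol. The path started from a single initial conformer.

What does the finished ring look like, and where does it lie in energy? The new ring shows C2-C1 of length 1.51 Å in the path's last minimum and a C2-C5 distance of 1.49 Å at the end of the path. For the whole step, the computation yields a reaction energy that comes to -38.1 kcal/mol from the first minimum to the last. The potential was trained to match ωB97M-V/def2-TZVPD.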